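`CC(C)(C)[C:9](=[O:7])[N-:8][N+:2]#[C:3]c1ccoc1`

Notes for later, on one step. Start with what sits where on the left side. C9 is a carbonyl carbon, doubly bonded to O7, and it carries a tert-butyl group and N8. N8 bears the formal negative charge and is joined to N2, which bears the formal positive charge. N2 is triply bonded to C3, and C3 carries a furan ring. The atoms run as a chain O7, C9, N8, N2, C3, so a bond between the two ends closes a ring.

The whole step as drawn: `CC(C)(C)[C:9](=[O:7])[N-:8][N+:2]#[C:3]c1ccoc1>>CC(C)(C)[c:9]1[o:7][c:3](-c2ccoc2)[n:2][n:8]1`.

As drawn, from left to right, this step is a ring closure of an N-acyl nitrile imine to a 1,3,4-oxadiazole.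

One bond forms as drawn, C3-O7, and none breaks. On the right, N2-C3, C9-O7 and N8-C9 are ring bonds of the product, with the tert-butyl group on C9 and the furan ring on C3.

What is open? How high is the saddle point on the way to that ring? How much does that figure move when the same structures go through other methods? And where does the path end?

A barrier is a number with a convention attached, and one saddle point can carry several correct ones. The convention for these notes: here the level is ωB97M-V/def2-TZVP//B3LYP-D3(BJ)/def2-SVP in the gas phase, energies are told in electronic energy and a barrier is measured from the reactant at its lowest located minimum, save where something else is named. The climb to the saddle point comes out as a 4.4 kcal/mol barrier in electronic energy above the reactant at its lowest located minimum at ωB97M-V/def2-TZVP//B3LYP-D3(BJ)/def2-SVP in the gas phase.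

Now the other methods, all on the same structures. With the saddle point and the minima on both sides kept as optimised at B3LYP-D3(BJ)/def2-SVP, the barrier in electronic energy above the reactant at its lowest located minimum in the gas phase comes to 6.6 kcal/mol at B3LYP-D3(BJ)/def2-SVP, 6.8 kcal/mol at M06-2X/6-31G(d), 7.0 kcal/mol at PBE0-D3(BJ)/def2-SVP, 6.3 kcal/mol at ωB97X-D/def2-TZVP and 4.4 kcal/mol at ωB97M-V/def2-TZVP.

I want each shift written down on its own, read against the method that made the geometries. To start, set against B3LYP-D3(BJ)/def2-SVP, M06-2X/6-31G(d)//B3LYP-D3(BJ)/def2-SVP moves the barrier, counted from the reactant at its lowest located minimum, by 0.2 kcal/mol: the two values count as about the same; both barriers are in electronic energy in the gas phase. Next, set against B3LYP-D3(BJ)/def2-SVP, PBE0-D3(BJ)/def2-SVP//B3LYP-D3(BJ)/def2-SVP moves the barrier, counted from the reactant at its lowest located minimum, by 0.4 kcal/mol: the two values count as about the same; both barriers are in electronic energy in the gas phase. And lastly, set against B3LYP-D3(BJ)/def2-SVP, ωB97X-D/def2-TZVP//B3LYP-D3(BJ)/def2-SVP moves the barrier, counted from the reactant at its lowest located minimum, by 0.3 kcal/mol: the two values count as about the same; both barriers are in electronic energy in the gas phase.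

That leaves the end of the path, the closed ring on the right of the drawing.

The step has a reaction energy that comes to -32.9 kcal/mol in electronic energy between the minima at the two ends of the path at B3LYP-D3(BJ)/def2-SVP in the gas phase.

The same step has a reaction energy that comes to -43.0 kcal/mol in electronic energy between the minima at the two ends of the path at ωB97M-V/def2-TZVP//B3LYP-D3(BJ)/def2-SVP in the gas phase.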